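`F[C:1]F.COC[C:7](C)=[CH2:9]>>COC[C@@:7]1(C)[C:1](F)(F)[CH2:9]1`

`F[C:1]F.C[C:7](Cl)=[CH2:9]>>C[C@@:7]1(Cl)[C:1](F)(F)[CH2:9]1`

Taken from left to right as drawn, the one reaction is an addition of a singlet carbene to an alkene (cyclopropanation) and so is the other.

The left-hand side of both the methoxymethyl member and the chloro member holds the same carbene, C1 with its two fluorine atoms, beside an alkene whose double bond joins C7 to a methylene end, C9, with a methyl group on C7. The right-hand side of each reaction is one molecule, a cyclopropane whose three-membered ring consists of C1, C7 and C9. That molecule has two bonds that the left-hand side lacks, C1-C9 and C1-C7. The C9-C7 double bond drops to a single bond. The one group that is changed stands on C7, an atom whose bonds change, on both sides of the reaction. In the methoxymethyl member it is a methoxymethyl group, joined to C7 through its own methylene carbon. In the chloro member it is a chlorine atom, bonded directly to C7.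

For both members the reaction energy is taken between the separate, relaxed molecules of the two sides, right-hand side less left-hand side; what is compared throughout is the electronic reaction energy in the gas phase; lower means further towards the negative; at 1.0 kcal/mol or less apart, two reaction energies are too close to call; at neither level is a structure relaxed again: reactants and products stand as optimised at B3LYP-D3(BJ)/def2-SVP.

The reaction energies at B3LYP-D3(BJ)/def2-SVP are -55.8 kcal/mol (the methoxymethyl member) and -51.1 kcal/mol (the chloro member): the methoxymethyl member is lower in reaction energy by 4.7 kcal/mol.

The methoxymethyl member's reaction energy at ωB97M-V/def2-TZVP amounts to -50.5 kcal/mol, the chloro member's to -46.0 kcal/mol: the methoxymethyl member is lower in reaction energy by 4.5 kcal/mol.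

On paper, the chloro member's reaction forwards and the methoxymethyl member's backwards add up to an exchange, whose energy is the chloro member's reaction energy less the methoxymethyl member's.

The methoxymethyl member's reaction energy shifts by +5.3 kcal/mol between B3LYP-D3(BJ)/def2-SVP and ωB97M-V/def2-TZVP; the chloro member's shifts by +5.1 kcal/mol; the difference between the two changes by 0.2 kcal/mol, from +4.7 kcal/mol to +4.5 kcal/mol.

From 78 reactions of this class 106 pairs were formed and counted: 0.4 kcal/mol is the median size of a difference's change, 5.1 kcal/mol that of a reaction energy's shift; in eight pairs out of ten the change is 0.7 kcal/mol or less; of 65 pairs with a lower member at B3LYP-D3(BJ)/def2-SVP, that member is still the lower at ωB97M-V/def2-TZVP in 54, the other one in none, and the call is too close in 11; that count includes this pair.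

If the pair is a new one of this class, take the difference at ωB97M-V/def2-TZVP to be its value at B3LYP-D3(BJ)/def2-SVP: within 0.7 kcal/mol of that value eight times out of ten; in 54 of the 65 ranked pairs the lower member stays the same; single reaction energies are shifted at least twice as much, 5.1 kcal/mol against 0.4 kcal/mol in the median; the counts compare one setting with the other and give no verdict on either level.

Held against that rule, this pair's difference changes by 0.2 kcal/mol, within the rule's 0.7 kcal/mol; the methoxymethyl member stays the lower member, at B3LYP-D3(BJ)/def2-SVP and at ωB97M-V/def2-TZVP.

How often such an estimate holds was counted on some computed cases of the class; for further cases it may hold less often.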